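What exactly changes in this molecule, and which atoms take part?

Start with the drawing and read off the groups at the reacting atoms: `c1cc(/[CH:4]=[CH:7]\[CH2:2][SiH3:5])co1>>c1cc([C@@H:4]([SiH3:5])[CH:7]=[CH2:2])co1`. The step drawn here, read from left to right, is a 1,3-silyl shift of an allylsilane.

C2 is a methylene carbon: it bears two hydrogens and the silyl group, whose silicon, Si5, carries three hydrogens of its own. Next to C2 stands C7, which bears one hydrogen and is joined by a double bond to C4. C4 also bears one hydrogen, and its remaining bond goes to a furan ring. That ring has five atoms, four carbons and one oxygen. The ring carbon that carries the side chain is not bonded directly to the oxygen: one ring carbon lies between the two. The double bond is drawn cis, with the furan ring on C4 and the methylene carbon C2 on C7 standing on the same side.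

Now look at the chain of reacting atoms. Si5 stands on one end of the three-carbon unit C2, C7, C4 and has to reach the other end. Four bonds change. Si5-C2 breaks, and Si5-C4 forms. C2-C7 rises to a double bond, and C7-C4 drops to a single bond. Every hydrogen stays on the atom that held it, and the bonds of the furan ring stay as they are.

What is new in the product is a silicon-carbon bond at C4, which now bears silyl, hydrogen, furan ring and C7 and is drawn as a stereocentre, and a terminal double bond, with C2 as its methylene end.

On geometries from B3LYP-D3(BJ)/def2-SVP throughout: electronic energies in the gas phase, with barriers from the reactant at its lowest located minimum. This step's barrier is 50.1 kcal/mol at B3LYP/def2-SVP and 49.2 kcal/mol at B3LYP-D3(BJ)/def2-SVP: it moves by -0.9 kcal/mol. Its class, 138 steps computed alike, has a median of -1.6 kcal/mol for that change, with eight of ten from -2.6 kcal/mol to -0.4 kcal/mol: this step lies inside that span. A next step of this class computed alike: its barrier at B3LYP/def2-SVP plus the class's median, give or take 1.2 kcal/mol, is what to expect at B3LYP-D3(BJ)/def2-SVP: it held in eight of ten or more of these steps. For this step the sum is 48.5 kcal/mol and the barrier at B3LYP-D3(BJ)/def2-SVP 49.2 kcal/mol: 0.7 kcal/mol apart, within the allowance; with nothing added the two barriers lie 0.9 kcal/mol apart; this step is one of the 138 steps counted.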